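Two molecules meet here. In `CC[N-:3]/[N+:7](C)=[N:1]/C`, three nitrogens form a chain: N3 bears an ethyl group and a formal negative charge, the central N7 bears a methyl group and a formal positive charge, and N1 bears a methyl group and is joined to N7 by a double bond. The other molecule is propyne, `C[C:9]#[CH:5]`, in which C9 bears a methyl group and C5 bears a hydrogen. The reacting atoms are therefore the two ends of the nitrogen chain and the two carbons of the triple bond, and each end of the chain differs from the other only in its alkyl group and its formal charge.

Two pairings are open, and two bonds form on each. Path 1 is drawn as `CC[N-:3]/[N+:7](C)=[N:1]/C.C[C:9]#[CH:5]>>CC[N:3]1[N:7](C)[N:1](C)[CH:5]=[C:9]1C`: N1-C5 and N3-C9 form, giving `CCN1C(C)=CN(C)N1C`. Path 2 is drawn as `CC[N-:3]/[N+:7](C)=[N:1]/C.C[C:9]#[CH:5]>>CC[N:3]1[N:7](C)[N:1](C)[C:9](C)=[CH:5]1`: N1-C9 and N3-C5 form, giving `CC[N:3]1[CH:5]=[C:9](C)[N:1](C)[N:7]1C`. Both products hold a five-membered ring of three nitrogens and two carbons, and the formal charges of the chain are gone as drawn. N1-N7 drops to a single bond in both rings, and C5-C9, a triple bond in propyne, ends as a double bond. The two rings carry the same groups. They differ in the neighbour of the ethyl-bearing nitrogen: in the product of path 1 it is the carbon with the methyl group, and in the product of path 2 it is the carbon with the hydrogen.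

The forecaster reasoned that path 1 would bring the ethyl group on N3 and the methyl group on C9 onto adjacent ring atoms, where they would bump in the transition state. The forecaster thought that path 2 would spread these groups out. The forecaster reasoned that the formally anionic N3 should be the most nucleophilic end and should bond to C5, which it took for the more electrophilic alkyne carbon, probably mistakenly, since the terminal carbon of propyne is the more electron-rich one. On the same assumption, it reasoned that the methyl group on C9 should act as a weak donor and should push that carbon toward N1. The forecaster expected that path 2 would have the lower barrier.

The level is ωB97M-V/def2-TZVP//B3LYP-D3(BJ)/def2-SVP in the gas phase and the energies are given in electronic energy, unless something else is named; a barrier is counted from the separated molecules. As to the two barriers, the blind forecast that path 2 would have the lower barrier does not hold: the barrier in electronic energy above the separated molecules at ωB97M-V/def2-TZVP//B3LYP-D3(BJ)/def2-SVP in the gas phase on path 1, 28.3 kcal/mol, and that on path 2, 28.3 kcal/mol, are about the same.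

At each transition state the reacting atoms form a ring of five atoms. Which of the two new bonds stands at the shorter distance on each path, and at which alkyne carbon does it end? On path 1, N1-C5 at the transition state of path 1, 2.09 Å, is shorter than N3-C9, 2.25 Å. On path 2, N3-C5 at the transition state of path 2, 2.08 Å, is shorter than N1-C9, 2.26 Å.

The barrier in electronic energy above the separated molecules at ωB97M-V/def2-TZVP//B3LYP-D3(BJ)/def2-SVP in the gas phase of path 2 and that of path 1 lie 0.0 kcal/mol apart, which counts as about the same. In the calculation, path 2 and path 1 lie too close to name a winner.

How far has each path come at its saddle point? Bond orders are Wiberg bond orders in the IAO basis, at B3LYP-D3(BJ)/def2-SVP. On that measure, the two paths are about the same in the mean share of their change in bond order that the two forming bonds have made and the synchronicity, all at the transition state. As for the position along the path, the transition state is early in both paths.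

The two rings themselves remain to be compared. For the products, the reaction energy in electronic energy between the separate, relaxed molecules of the two sides at ωB97M-V/def2-TZVP//B3LYP-D3(BJ)/def2-SVP in the gas phase on path 1, -53.4 kcal/mol, and that on path 2, -53.5 kcal/mol, are about the same. Finally, the barrier in electronic energy above the separated molecules at B3LYP-D3(BJ)/def2-SVP in the gas phase on path 1, 23.6 kcal/mol, and that on path 2, 23.5 kcal/mol, are about the same.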